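`Fc1ccccc1[C:3]#[N+:1][O-:7].C1CC1[C:4]#[CH:5]>>Fc1ccccc1-[c:3]1[n:1][o:7][cH:5][c:4]1C1CC1`

`Fc1ccccc1[C:3]#[N+:1][O-:7].COC[C:4]#[CH:5]>>COC[c:4]1[c:3](-c2ccccc2F)[n:1][o:7][cH:5]1`

Taken from left to right as drawn, each of the two reactions is a 1,3-dipolar cycloaddition of a nitrile oxide to an alkyne.

The single change between the two reactions is the group bonded to C4: a cyclopropyl group in the cyclopropyl member, a methoxymethyl group in the methoxymethyl member. The left-hand side of each reaction holds two separate molecules. One is the nitrile oxide, with the triple bond C3-N1, a formal positive charge on N1 and a formal negative charge on O7 bonded to it; C3 carries a phenyl ring with a fluorine atom on the ring carbon adjacent to the point of attachment. The other is a terminal alkyne with the triple bond C4-C5: C5 carries a hydrogen atom, and C4 carries the varied group. The right-hand side holds one molecule, built on a ring of five atoms: C3, N1, O7, C5 and C4 in that order. It has two bonds that the left-hand side lacks, C3-C4 and O7-C5, each joining atoms of the two former molecules. The formal charges are gone, and the triple bonds are gone as well, with C3-N1 and C4-C5 now ring bonds. On both sides the varied group stands directly on C4, an atom whose bonds change. In the cyclopropyl member, a carbon of the three-membered ring is the atom bonded to C4. In the methoxymethyl member, that atom is the methylene carbon, which carries the ether oxygen and its methyl group. On the right-hand side, C4 lies between C3, with the fluorophenyl ring, and C5, with the hydrogen atom.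

At neither level is a structure relaxed again: reactants and products stand as optimised at B3LYP-D3(BJ)/def2-SVP; lower means more negative or less positive, and a lower member is named only where the two differ by more than 1.0 kcal/mol; both reaction energies are defined alike: the difference between the separate, relaxed molecules of the two sides, with the left-hand side subtracted; neither the kind of energy nor the medium changes: each number is an electronic reaction energy in the gas phase.

The reaction energies at M06-2X/def2-TZVP are -77.5 kcal/mol (the cyclopropyl member) and -79.6 kcal/mol (the methoxymethyl member): the methoxymethyl member is lower in reaction energy by 2.1 kcal/mol.

At ωB97M-V/def2-TZVP the cyclopropyl member shows a reaction energy of -82.9 kcal/mol, the methoxymethyl member one of -84.8 kcal/mol: a difference of 1.9 kcal/mol, and the methoxymethyl member lies lower.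

The methoxymethyl member's reaction energy less the cyclopropyl member's equals the energy of an exchange on paper, in which the methoxymethyl member's reaction runs forwards and the cyclopropyl member's backwards.

The cyclopropyl member's reaction energy shifts by -5.4 kcal/mol between M06-2X/def2-TZVP and ωB97M-V/def2-TZVP; the methoxymethyl member's shifts by -5.2 kcal/mol; that takes the difference from -2.1 kcal/mol to -1.9 kcal/mol: a change of 0.2 kcal/mol.

In this class, where 245 pairs of 172 reactions are counted, 0.2 kcal/mol is the median size of a difference's change, 4.9 kcal/mol that of a reaction energy's shift; in eight pairs out of ten the change is 0.6 kcal/mol or less; of 154 pairs with a lower member at M06-2X/def2-TZVP, that member is still the lower at ωB97M-V/def2-TZVP in 141, the other one in none, and the call is too close in 13; the pairs counted for the class include this pair.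

On a further pair from this class, the difference at M06-2X/def2-TZVP is kept as the estimate at ωB97M-V/def2-TZVP, with 0.6 kcal/mol either way covering eight cases out of ten; the ranking is kept in 141 of 154 ranked pairs; one reaction energy alone shifts by 4.9 kcal/mol in the median, at least double the 0.2 kcal/mol of a difference; what is measured is the change of level, not the error of either level.

This pair: a change of 0.2 kcal/mol in the difference, within the 0.6 kcal/mol that covers eight pairs in ten; at M06-2X/def2-TZVP as at ωB97M-V/def2-TZVP, the lower reaction energy belongs to the methoxymethyl member.

How often such an estimate holds was counted on some computed cases of the class; for further cases it may hold less often.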